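The question is how high the barrier of the step below stands, how long its two forming bonds are at the transition state, and whether that transition state is early, central or late. The forecaster could see the structures, the bonds that change, the level, the medium and what was asked; it saw no number of the calculation.

The reaction as drawn is `O=C1CC[N+:8](=[CH2:4])[N-:9]1.CS[C:7]#[CH:3]>>CS[C:7]1=[CH:3][N:9]2C(=O)CC[N:8]2[CH2:4]1`. The step drawn here, read from left to right, is a 1,3-dipolar cycloaddition of an azomethine imine to an alkyne. Partner A is `[CH2:4]=[N+:8]1CCC(=O)[N-:9]1`, which bears C4, N8 and N9, and partner B is `[CH:3]#[C:7]SC`, which bears C3 and C7.

Partner A holds a five-membered ring with a carbonyl group in it. N8 carries a positive formal charge and a double bond to the methylene carbon C4, and N9 carries a negative formal charge and is joined to the carbonyl carbon. In partner B the methylthio group stands on C7, and C3 is the terminal carbon of the triple bond. The drawn product holds two fused five-membered rings. Reading the two sides against each other, C4-C7 and N9-C3 form, C4-N8 drops to a single bond, and the triple bond C7-C3 becomes a double bond.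

The forecaster reasoned that the two ends of the step were unequal and that the two new bonds should not advance alike. The forecaster thought that C4 was the electrophilic end of partner A and carried the larger frontier-orbital amplitude. It reasoned that the methylthio group would build nucleophilic character on C3 and leave C7 better able to accept charge. The forecaster expected C4-C7 to be the more advanced bond at the transition state. The forecaster judged that N9-C3 would be clearly the longer one, since the lone pair on N9 was partly delocalized into the carbonyl group and C3 was the less activated alkyne carbon. The forecaster expected the loss of delocalization in partner A and the distortion of the linear alkyne to cost energy. It also expected an orientation of the partners that would not be ideally polarity-matched, and it built its barrier above the complex of the two partners on these costs. The forecaster expected a central transition state, with both forming bonds still stretched and the alkyne only partly bent.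

Now the calculation. It locates a saddle point with a single imaginary frequency of 371i cm-1. The path has a single stage.

At the methylene end, the optimised structure has a C4-C7 distance of 2.28 Å at the transition state. The forecast of 2.15 Å for C4-C7 came out 0.13 Å too short, which counts as a hit. On the nitrogen side the structure shows an N9-C3 distance of 2.18 Å. The forecast of 2.45 Å for N9-C3 came out 0.27 Å too long. The guess that N9-C3 would be the longer forming bond does not hold: it is the shorter of the two. The product end of the path brings a C4-C7 distance of 1.52 Å at the product end of the path and an N9-C3 distance of 1.39 Å. Turning to the motion across the saddle point, of the stretching of the two forming bonds in the imaginary mode, C4-C7 makes up 66%.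

For the electronic description of this structure, the bond orders are of Wiberg's kind, in the IAO basis and the charges are IAO charges, at B3LYP-D3(BJ)/def2-SVP. The two forming bonds carry a bond order of 0.29 for C4-C7 at the transition state and a bond order of 0.30 for N9-C3. The two multiple bonds of the partners carry a bond order of 1.43 for C4-N8 and a bond order of 2.42 for C7-C3. Counted along the path, C4-C7 stands at 29% of its change in bond order, and N9-C3 stands at 27% of its change in bond order. The two forming bonds have made 28% of their change in bond order on average, and C4-C7 and N9-C3 are about equally far along at the transition state. On the look of the transition state, the blind forecast that the transition state would be central does not hold: this is an early transition state.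

Between the partners, partner A has given up 0.08 e of charge at the transition state, and partner B has taken up 0.08 e of charge at the transition state. On the frontier orbitals, the gap from the HOMO of partner A to the LUMO of partner B at B3LYP-D3(BJ)/def2-SVP, 6.1 eV, is larger than the gap from the HOMO of partner B to the LUMO of partner A at B3LYP-D3(BJ)/def2-SVP, 4.5 eV.

Turning to the energies, what follows is electronic energy at M06-2X/def2-TZVP on geometries from B3LYP-D3(BJ)/def2-SVP in the gas phase, with each barrier counted from the complex of the two partners, wherever nothing else is named. As to what each partner pays, the electronic distortion energy of partner A at B3LYP-D3(BJ)/def2-SVP in the gas phase, 10.0 kcal/mol, and that of partner B, 9.2 kcal/mol, are about the same. Splitting the energy at the saddle point, the 10.0 kcal/mol of electronic energy to distort partner A, the 9.2 kcal/mol of electronic energy to distort partner B and the electronic interaction energy of -16.2 kcal/mol between them add up to the barrier of 3.0 kcal/mol in electronic energy above the separated molecules at B3LYP-D3(BJ)/def2-SVP in the gas phase. Over the whole step the calculation gives a reaction energy of -49.2 kcal/mol at M06-2X/def2-TZVP//B3LYP-D3(BJ)/def2-SVP in the gas phase, in electronic energy, between the minima at the two ends of the path. The saddle point itself carries a 15.1 kcal/mol barrier at M06-2X/def2-TZVP//B3LYP-D3(BJ)/def2-SVP in the gas phase, in electronic energy, above the complex of the two partners. The blind forecast of 17.0 kcal/mol for the barrier in electronic energy above the complex of the two partners at M06-2X/def2-TZVP//B3LYP-D3(BJ)/def2-SVP in the gas phase came out 1.9 kcal/mol too high, which counts as a hit.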